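`CCOC(=O)/[CH:7]=[CH:2]/[CH2:4][CH2:9]/[CH:6]=[CH:1]/C`

The ring of six atoms in which the bonds change runs C1, C6, C9, C4, C2, C7 and back to C1, and at the saddle point it has the shape of a boat. Now for what these atoms are as drawn.

The reactant is `CCOC(=O)/[CH:7]=[CH:2]/[CH2:4][CH2:9]/[CH:6]=[CH:1]/C`, an unbranched chain with two carbon-carbon double bonds, both drawn trans. Walking along it from the ethyl ester group, I meet the carbonyl carbon, then C7, C2, C4, C9, C6, C1 and a terminal methyl group. C7 carries the ester group and one hydrogen. Its double-bond partner C2 carries one hydrogen and is attached to C4. C4 and C9 are two methylene groups joined by a single bond. C9 is attached to C6, which carries one hydrogen and is double-bonded to C1. C1 carries the methyl group and one hydrogen.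

The reaction joins the two outer alkene carbons of the ring: C1-C7 forms, linking the carbon with the methyl group to the carbon with the ester group. At the opposite side of the ring, C9-C4 breaks, separating the two methylene groups. In the same step, C6-C9 rises to a double bond and C4-C2 rises to a double bond, while C1-C6 drops to a single bond and C2-C7 drops to a single bond.

The product is `CCOC(=O)[C@H:7]([C@H:1](C)[CH:6]=[CH2:9])[CH:2]=[CH2:4]`. C7 and C1 are now neighbouring stereocentres, each drawn with a defined configuration. The ester group stays on C7, which also holds a hydrogen and a vinyl group made of C2 and C4. The methyl group stays on C1, which also holds a hydrogen and a vinyl group made of C6 and C9. C4 and C9 have become the methylene ends of those two vinyl groups.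

This reaction's class has a card, which rests on 34 reactions of our own computing; each is, as drawn, a Cope rearrangement, and has a path that joins its two ends; all of them are computed here along the path that passes through a boat-shaped saddle point, and start from a 1,6-disubstituted 1,5-diene. A barrier counts from the minimum at the reactant end of the path; all energies are electronic, at ωB97M-V/def2-TZVP//B3LYP-D3(BJ)/def2-SVP in the gas phase. On the card the middle eight tenths of the barriers run from 45.8 kcal/mol to 49.7 kcal/mol, around a median of 47.8 kcal/mol. With each member left out in turn, the median of the others misses its barrier by 1.5 kcal/mol on the mean and comes within two kcal/mol for 68% of them. The card's estimate for this reaction, made without it, comes to 48.0 kcal/mol. The barrier from the calculation itself is 46.2 kcal/mol. Among the card's barriers this one lies inside the span that holds eight of ten. The estimate came out 1.8 kcal/mol too high, a miss about as large as the card's mean error of 1.5 kcal/mol. At the saddle point, for C1-C7 the card's middle eight tenths run from 2.28 Å to 2.35 Å, the card's estimate is 2.31 Å, the calculated length 2.33 Å; for C9-C4 the card's middle eight tenths run from 2.31 Å to 2.44 Å, the card's estimate is 2.37 Å, the calculated length 2.39 Å. As judged by how far its bonds have changed, the saddle point is central.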